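The case pairs two small molecules, `[H]/[N:7]=[CH:4]\C` and `[CH3:6][CH:5]([NH2:9])O`. In the imine, the carbon C4 bears a methyl group and a hydrogen, and the nitrogen N7 bears a hydrogen. In the second molecule, C5 carries a hydroxyl group, the amino nitrogen N9 and the methyl carbon C6, to which H6 is attached. The labelled reaction is `[H]/[N:7]=[CH:4]\C.O[CH:5]([NH2:9])[CH3:6]>>O[CH:5]=[CH2:6].C[CH:4]([NH2:7])[NH2:9]`. Two bonds form, C4-N9 and N7-H6. Two bonds break, H6-C6 and N9-C5. In the drawn structures C4-N7 drops to a single bond and C5-C6 rises to a double bond. The amino group and one hydrogen thus pass from one molecule to the other, leaving the enol `[CH2:6]=[CH:5]O` and the diamine `C[CH:4]([NH2:7])[NH2:9]`. The reacting atoms N7, C4, N9, C5, C6 and H6 form a ring of six atoms at the transition state.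

A forecast made from the structures alone can be retold briefly. The forecaster reasoned that the oxygen lone pair on the hydroxyl group could support C5 as the amino nitrogen departs, so that the cleavage of N9-C5 should be able to start first. The forecaster thought that H6 has no acidity of its own on a plain methyl carbon, and that it would become transferable only once C5 had released N9 to some degree. The cleavage of H6-C6 was therefore expected to come after that of N9-C5, and the forecaster pictured a path in two stages through one transition state. The barrier was expected to be high, since the forecaster argued that a carbon-nitrogen bond and an unactivated carbon-hydrogen bond must be broken without a catalyst. The transition state should, in the forecaster's view, lie roughly midway, with N9 thought to be partly bonded to both carbons there.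

Two conventions are needed for following the path. On the energies, what follows is electronic energy at B3LYP-D3(BJ)/def2-SVP in the gas phase wherever nothing else is named, with each barrier counted from the complex of the two partners. On the bonds, the bond orders are of Wiberg's kind, in the IAO basis.

The place to look on the reactant side is the contact between N9 and C4, set beside the position of H6 between C6 and N7: at 25% of the stretch of the path in which the bonds change the electronic energy at B3LYP-D3(BJ)/def2-SVP in the gas phase is 29.8 kcal/mol above the complex of the two partners, with C4-N9 at 1.92 Å (bond order 0.33), N7-H6 at 1.79 Å (0.10), H6-C6 at 1.11 Å (0.84), N9-C5 at 1.46 Å (0.97).

The next question is where the saddle point stands on this stretch. In the calculation, the transition state lies at 44% of the stretch of the path in which the bonds change. Regarding its character, the blind forecast that the transition state would be central holds: judged by how far the bond changes have come, the transition state is central.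

Its height is given as a 52.3 kcal/mol barrier in electronic energy above the complex of the two partners at B3LYP-D3(BJ)/def2-SVP in the gas phase. A single-point energy on the same geometry yields a 55.2 kcal/mol barrier in electronic energy above the complex of the two partners at ωB97M-V/def2-TZVP//B3LYP-D3(BJ)/def2-SVP in the gas phase. On the height, the blind forecast of 44.0 kcal/mol for the barrier in electronic energy above the complex of the two partners at B3LYP-D3(BJ)/def2-SVP in the gas phase came out 8.3 kcal/mol too low.

Which of the bonds have changed by the time the saddle point is reached? For the hydrogen, along the path H6-C6 and N7-H6 change together. For the two bonds to the amino nitrogen, along the path C4-N9 changes before N9-C5. Turning to the sequence of the two cleavages: the blind forecast that N9-C5 would change before H6-C6 along the path does not hold: along the path N9-C5 lags behind H6-C6. The forecast that the path would run in two stages holds: the path runs in two stages through a single transition state, with no minimum between them.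

What remains to inspect is the product end, where the bond between N9 and C5 is the one to watch: at 100% of the stretch of the path in which the bonds change the electronic energy at B3LYP-D3(BJ)/def2-SVP in the gas phase is 33.2 kcal/mol above the complex of the two partners, with C4-N9 at 1.47 Å (bond order 0.97), N7-H6 at 1.02 Å (0.90), H6-C6 at 2.39 Å (0.02), N9-C5 at 2.11 Å (0.18).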